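`C(=N\Nc1c2c(nc(c1)C(F)(F)F)c(C(F)(F)F)ccc2)/c1ccc(F)[c:4]c1OC[CH:8]=[CH2:2]`

How high is the barrier to joining C2 to C4 in this molecule? The reaction as drawn is `C(=N\Nc1c2c(nc(c1)C(F)(F)F)c(C(F)(F)F)ccc2)/c1ccc(F)[c:4]c1OC[CH:8]=[CH2:2]>>FC(c1nc2c(C(F)(F)F)cccc2c(N/N=C/c2ccc(F)[c:4]3[CH2:2][CH:8]COc23)c1)(F)F`. What happens here is an attack of an aryl radical on an allyl group that closes a six-membered ring.

Begin with the drawn structures. C4 is the ring carbon with the open valence, and it stands between the carbon bearing fluorine and the carbon bearing the allyl oxygen. The allyl group runs from that oxygen through a methylene to C8, and on to the terminal methylene C2. The rest of the molecule, with its two trifluoromethyl groups, is drawn unchanged. One bond has to form, C2-C4, and no bond breaks as drawn. C2-C8 becomes a single bond, and C8 carries the open valence in the product.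

Two questions come before any energy. How close are C2 and C4 at the saddle? And what does the double bond measure in that structure? The calculation places C2-C4 at 2.35 Å at the transition state, with C2-C8 at 1.34 Å in the transition state. What do the two flanking structures show for comparison? Against those lengths stands C2-C8 at 1.32 Å at the reactant end of the path. The closed ring shows C2-C8 at 1.48 Å at the product end, with C2-C4 of length 1.51 Å at the path's product end.

Now the energies can be asked for. Behind energies and structures stands the neural network potential OrbMol v2. For what comes next, the scale is gas-phase free energy (1 atm, 298 K, low modes treated after Grimme), from the path's first minimum. What does it cost to reach the transition state? The answer to the opening question is a barrier of 3.7 kcal/mol. And where does the step finish? The ring closure comes with a -40.8 kcal/mol reaction energy from the first minimum to the last. The barrier belongs to a single initial conformer. The potential imitates ωB97M-V with def2-TZVPD.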